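Structures on the desk: `n1o[c:2]([CH:1]=[CH2:4])c(-c2ccc(OC)cc2)c1-c1ccc(OC)cc1.C[N:6](C)[CH2:7]>>C[N:6]([CH2:7][CH2:4][CH:1][c:2]1c(-c2ccc(cc2)OC)c(no1)-c1ccc(OC)cc1)C`.

The forecaster reasoned that the radical at C7 would be strongly nucleophilic. It reasoned that the nitrogen lone pair would donate into the singly occupied orbital at C7. The forecaster judged that the isoxazole ring would be electron poor and that the vinyl group would act as a moderately activated acceptor. It expected polar charge transfer to help at the saddle point. Attack at the terminal carbon C4 should meet almost no obstruction, with the aryl groups sitting away from it. The forecaster reasoned that the new radical at C1 would be delocalised into the ring. It expected a clearly exothermic step. A favourable addition of this kind should have an early transition state. The forming bond should be long there, with only slight pyramidalisation at C7.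

Then the barrier. The forecaster reasoned that contacts between the radical and the large aromatic substrate would be partly lost at the transition state. It expected that loss to raise the barrier somewhat. It also reasoned that the method would tend not to underestimate such a barrier.

That is the forecast. I move on to the calculation and take one thing at a time.

The step is an attack of a carbon radical on the unsubstituted end of a vinyl arene.

I commit to the structures. One new bond forms, and it is C4-C7. Nothing breaks as drawn. In the product, C1 carries the unpaired electron.

I take the forming bond. The computation returns C4-C7 measuring 2.43 Å in the transition structure. The forecast of 2.34 Å for C4-C7 lay 0.09 Å too short. I also note C4-C7 measuring 1.55 Å at the path's end.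

Now the vinyl group. C4-C1 becomes a single bond in the product. For this bond I have C4-C1 of length 1.33 Å at the path's reactant end, C4-C1 measuring 1.35 Å at the saddle point and C4-C1 measuring 1.49 Å at the path's product end.

I go to the link between the vinyl group and the ring. Here I have C1-C2 measuring 1.45 Å in the path's first minimum, C1-C2 measuring 1.44 Å at the saddle and C1-C2 measuring 1.38 Å at the product end of the path.

One more bond stands on my list, on the radical's side. Its three structures give N6-C7 at 1.38 Å at the path's start, N6-C7 measuring 1.37 Å at the saddle point and N6-C7 measuring 1.45 Å at the path's end.

That settles the geometry for me. Now the energies. The scale is gas-phase electronic energy, from the two partners' complex. A neural network potential named OrbMol v2 provided the geometries and energies.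

I take the overall step. The calculation finds a reaction energy of -24.1 kcal/mol, between the two end minima.

One question remains: how high is the barrier? The step comes out with a 4.3 kcal/mol barrier. The blind forecast of 6.0 kcal/mol for the barrier lay 1.7 kcal/mol too high. The barrier is counted from one conformer and arrangement of the partners, and a lower one may exist. The potential aims to copy ωB97M-V/def2-TZVPD.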